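In `N#CC[C:4]#[N+:8][S-:9]`, C4 carries a cyanomethyl group and is triple-bonded to N8, and N8 carries S9; the formal positive charge stands on N8 and the formal negative charge on S9. In `C[C:2](C)=[CH:1]c1ncco1`, C2 carries two methyl groups and is double-bonded to C1, while C1 carries one hydrogen and an oxazole ring. The chain of C4, N8 and S9 has two ends and the double bond has two ends, so two pairings exist. A five-membered ring results from either pairing.

One pairing, `N#CC[C:4]#[N+:8][S-:9].C[C:2](C)=[CH:1]c1ncco1>>C[C:2]1(C)[S:9][N:8]=[C:4](CC#N)[C@H:1]1c1ncco1`, makes C4-C1 and S9-C2 the new bonds and gives `CC1(C)SN=C(CC#N)[C@H]1c1ncco1`; its name is the methyl-bearing carbon at sulfur path. The other pairing, `N#CC[C:4]#[N+:8][S-:9].C[C:2](C)=[CH:1]c1ncco1>>C[C:2]1(C)[C:4](CC#N)=[N:8][S:9][C@@H:1]1c1ncco1`, makes C4-C2 and S9-C1 the new bonds and gives `C[C:2]1(C)[C:4](CC#N)=[N:8][S:9][C@@H:1]1c1ncco1`; its name is the methyl-bearing carbon at carbon path. On both paths two bonds form and C1-C2 drops to a single bond, and C4-N8 goes from the triple bond of the drawn reactant to the double bond of the drawn product.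

The forecaster reasoned that two effects would point the same way. The forecaster reasoned that a bond from C4 to C2 would force two substituted carbons together at short distance. It reasoned that sulfur would bond to C2 with far less trouble because its bonds would be long and it would carry no substituent. The forecaster argued that the two methyl groups would push electron density along the double bond toward C1. It thought that C4 would attach there as the electrophilic end of the dipole. It reasoned that sulfur would then pair with C2 as the nucleophilic end. It thought that the alternative pairing would carry a penalty at the carbon with the two methyl groups and a mismatch of orbital polarization. The forecaster expected that the methyl-bearing carbon at sulfur path would have the lower barrier, and that the gap would be moderate.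

Unless something else is named, an energy here is an electronic energy at ωB97M-V/def2-TZVP on geometries from B3LYP-D3(BJ)/def2-SVP in the gas phase, and a barrier is counted from the separated molecules. For the two barriers, the blind forecast that the methyl-bearing carbon at sulfur path would have the lower barrier holds: the barrier in electronic energy above the separated molecules at ωB97M-V/def2-TZVP//B3LYP-D3(BJ)/def2-SVP in the gas phase on the methyl-bearing carbon at carbon path, 9.1 kcal/mol, is higher than that on the methyl-bearing carbon at sulfur path, 6.7 kcal/mol. The barrier in electronic energy above the separated molecules at ωB97M-V/def2-TZVP//B3LYP-D3(BJ)/def2-SVP in the gas phase of the methyl-bearing carbon at carbon path lies 2.4 kcal/mol above that of the methyl-bearing carbon at sulfur path. The methyl-bearing carbon at sulfur path is favoured over the methyl-bearing carbon at carbon path, of the paths computed. As for the size of the gap, the blind forecast of 3.0 kcal/mol for the gap by which the methyl-bearing carbon at sulfur path would lie below the other, both barriers taken in electronic energy above the separated molecules at ωB97M-V/def2-TZVP//B3LYP-D3(BJ)/def2-SVP in the gas phase, came out 0.6 kcal/mol too large, which counts as a hit.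

What do the two saddle points look like? Charges are IAO charges and bond orders are Wiberg bond orders in the IAO basis, at B3LYP-D3(BJ)/def2-SVP. One saddle point has C4-C1 at 2.24 Å and S9-C2 at 2.67 Å at the transition state of the methyl-bearing carbon at sulfur path. S9-C2 and C4-C1 are about equally far along at the transition state of the methyl-bearing carbon at sulfur path. The rival saddle point has C4-C2 at 2.22 Å and S9-C1 at 2.88 Å at the transition state of the methyl-bearing carbon at carbon path. Judged along the whole reaction, the transition state is early in both paths.

The charges at the two saddle points can now be set side by side, atom by atom. At the carbon end of the dipole, the charge on C4 at the transition state of the methyl-bearing carbon at carbon path, 0.09 e, is more negative than that at the transition state of the methyl-bearing carbon at sulfur path, 0.13 e. At the sulfur end, the charge on S9 at the transition state of the methyl-bearing carbon at sulfur path, 0.03 e, and that at the transition state of the methyl-bearing carbon at carbon path, 0.03 e, are about the same. On the alkene part, the calculation assigns C1 with a charge of -0.21 e at the transition state of the methyl-bearing carbon at sulfur path and C2 with a charge of 0.07 e. The corresponding atoms of the rival path are C1 with a charge of -0.17 e at the transition state of the methyl-bearing carbon at carbon path and C2 with a charge of 0.04 e.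

The barriers can be compared again with the energies of the method that supplied the geometries: the barrier in electronic energy above the separated molecules at B3LYP-D3(BJ)/def2-SVP in the gas phase on the methyl-bearing carbon at carbon path, 3.4 kcal/mol, is higher than that on the methyl-bearing carbon at sulfur path, 2.0 kcal/mol. Then come the products of the two pairings: the reaction energy in electronic energy between the separate, relaxed molecules of the two sides at ωB97M-V/def2-TZVP//B3LYP-D3(BJ)/def2-SVP in the gas phase on the methyl-bearing carbon at carbon path, -54.2 kcal/mol, is higher than that on the methyl-bearing carbon at sulfur path, -56.6 kcal/mol.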